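The bonds to make and break, labelled in `C[c:7]1[n:9][n:6](Cc2ccccc2)[c:8](=O)[o:5]1>>C[C:7]#[N+:9][N-:6]Cc1ccccc1.O=[C:8]=[O:5]`, are these: C7-O5 and N6-C8 break, and no bond forms between atoms that were apart. The step drawn here, read from left to right, is a loss of carbon dioxide from a 1,3,4-oxadiazol-2(3H)-one to a nitrile imine. The starting material is a five-membered ring of two carbons, two adjacent nitrogens and one oxygen. Going round it, C7 bears a methyl group and is bonded to N9; N9 is joined to N6; N6 bears a benzyl group, a methylene linked to a phenyl ring; C8 bears a carbonyl oxygen outside the ring; O5 links C8 to C7. The ring as drawn carries no formal charges. Cutting C7-O5 and N6-C8 splits it into two molecules. One product is carbon dioxide, in which C8 holds O5 and the former carbonyl oxygen; C8-O5 rises to a double bond. The other product is an open chain: the methyl group on C7, a triple bond from C7 to N9, then N6 with its benzyl group. N9 carries a formal positive charge and N6 a formal negative charge, and this molecule is neutral overall. C7 has two neighbours here, the methyl carbon and N9.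
By reaction energy is meant the difference between the separate, relaxed molecules of the two sides; the two levels differ in how the energy is computed, not in the structures: the geometries are those of B3LYP-D3(BJ)/def2-SVP; all energies are electronic energies in the gas phase. The reaction energy of this step is 46.2 kcal/mol at B3LYP/def2-SVP, 49.9 kcal/mol at B3LYP-D3(BJ)/def2-SVP; the shift is +3.7 kcal/mol. In this class, with 111 steps counted, the median shift is +4.6 kcal/mol, with eight of ten between +3.9 kcal/mol and +5.1 kcal/mol; this step is among those counted and lies under that span. For a further step of this class, its reaction energy at B3LYP/def2-SVP plus 4.6 kcal/mol stands for the one at B3LYP-D3(BJ)/def2-SVP, allowing 0.7 kcal/mol, that span's farthest reach from its median; the margin tells how well the one level can stand in for the other in this class, not how accurate either is. For this step the rule yields 46.2 kcal/mol plus 4.6 kcal/mol, that is 50.8 kcal/mol; at B3LYP-D3(BJ)/def2-SVP the calculation gives 49.9 kcal/mol; the two values lie 0.9 kcal/mol apart, outside the margin.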